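How do I read this step from its drawing, atom by atom?

Begin with the groups at the reacting atoms, in the reaction as drawn: `COCC1([S@@H+:2][Si-:9](C)C)CC1>>COCC1([S:2][SiH:9](C)C)CC1`. The step drawn here, read from left to right, is a shift of a hydrogen from sulfur to silicon in the Lewis adduct of a silylene with a single thiol molecule, the second half of the insertion into the S-H bond, computed in the gas phase. On the left stands one molecule with two formal charges, a plus charge on sulfur S2 and a minus charge on silicon Si9. S2 holds H2 and stands on a ring carbon, and that carbon also bears a methoxymethyl group. Three carbons make up the ring. Si9 bears two methyl groups and holds a bond to S2, and in this drawing it has no hydrogen. The drawing gives S2 a stereo mark, with three different groups on it. On the right stands again one molecule, now with no formal charges on any atom. One bond is new on this side, Si9-H2. One bond is gone, S2-H2. Counting drawn bonds, S2 has three on the left and two on the right. Si9 has three on the left and four on the right. The stereo mark on S2 is absent from the right-hand drawing.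

The two reaction energies told here are taken between the reactant and the product, each at its lowest located minimum, as the product side's energy less the reactant side's; the class is one in which one molecule becomes another; everything here is at B3LYP-D3(BJ)/def2-SVP in the gas phase, the geometries and harmonic frequencies too. This step has an electronic reaction energy of -55.3 kcal/mol; with zero-point energy it stands at -54.7 kcal/mol: a correction of +0.6 kcal/mol. Zero-point energy is what vibrations hold even at absolute zero, and the correction is its change from the reactant side to the product side; as many molecules leave as entered, and what changes is how stiff the vibrations are. Whatever the class, over 17,607 computed steps in which one molecule becomes another, the largest with 26 non-hydrogen atoms, the middle one of the corrections is 0.0 kcal/mol; four in five stay between -0.9 kcal/mol and +1.9 kcal/mol; for any such step of a class not counted here the rule by the count of molecules lets the electronic reaction energy stand as the estimate; margin 1.9 kcal/mol. For the 141 steps counted in this class alone the correction has a median of +0.8 kcal/mol and spans +0.7 kcal/mol to +1.0 kcal/mol in four cases of five; this step's own correction lies under that range. With the class known, add 0.8 kcal/mol to a further step's electronic reaction energy to get the one with zero-point energy, with a margin of 0.2 kcal/mol, that range's farthest reach from its median, which covers at least four in five of the counted steps; it is the correction's spread that the margin measures: how accurate the reaction energy is at this level is another matter. On this step the rule by the count of molecules adds nothing: -55.3 kcal/mol against -54.7 kcal/mol computed, 0.6 kcal/mol apart, inside the count's margin of 1.9 kcal/mol. By the class's median, -55.3 kcal/mol plus 0.8 kcal/mol, the estimate for this step is -54.5 kcal/mol: a gap of 0.2 kcal/mol to the computed -54.7 kcal/mol, inside the class's margin of 0.2 kcal/mol; here the class's rule comes nearer; a step beyond the end of the class's range that lies nearer the median can still lie inside the class's margin, which is that range's longer side.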